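`N#C[C:5]([CH:7]=[CH2:9])=[CH2:3].C[C:2](c1ccccc1)=[S:8]>>C[C@@:2]1(c2ccccc2)[CH2:9][CH:7]=[C:5](C#N)[CH2:3][S:8]1`

`O=C[C:5]([CH:7]=[CH2:9])=[CH2:3].C[C:2](c1ccccc1)=[S:8]>>C[C@:2]1(c2ccccc2)[CH2:9][CH:7]=[C:5](C=O)[CH2:3][S:8]1`

The two reactions drawn here belong to one class: read from left to right, each is a hetero-Diels-Alder reaction of a diene with a thiocarbonyl compound.

The cyano member carries a cyano group on C5 of the diene, the formyl member a formyl group on that atom, and no other group differs between the two dienes. Each diene is a buta-1,3-diene chain with C3 and C9 as its methylene ends and C5 and C7 as its inner carbons; C3 is double-bonded to C5, and C7 to C9. The partner in both members is thioacetophenone, a thioketone whose carbon C2 bears a methyl group and a phenyl group and is double-bonded to the sulfur S8. Two bonds form in each reaction: C9-C2 joins one end of the diene to the thiocarbonyl carbon, and C3-S8 joins the other end to the sulfur. No two atoms joined in the reactants are parted in the products. C2-S8 drops to a single bond, C9-C7 drops to a single bond, C5-C3 drops to a single bond, and C7-C5 rises to a double bond. The varied group is attached to C5, an atom that forms neither new bond, and C5 stands directly next to C3, which forms the bond to S8. Each product is a six-membered ring of S8, C3, C5, C7, C9 and C2, with its one ring double bond between C5 and C7. The cyano or formyl group stays on C5, and C2 keeps its methyl and phenyl groups.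

Each structure is optimised at B3LYP-D3(BJ)/def2-SVP, and the harmonic frequencies are computed on it at the same level; the numbers compared are barriers at B3LYP-D3(BJ)/def2-SVP in the gas phase; for either member a barrier is the height above the separated molecules; which barrier is the lower is said only for gaps over 1.0 kcal/mol; a free energy here means 298.15 K and an ideal gas at 1 atm for every molecule; two freely moving molecules have become one body at the saddle point, which trades translation and rotation for vibration, and the free energy counts this trade where the electronic energy does not.

For the cyano member the barrier in electronic energy is 5.1 kcal/mol, for the formyl member it is 2.8 kcal/mol; the formyl member's is the lower by 2.3 kcal/mol.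

The cyano member's barrier stands at 19.5 kcal/mol and the formyl member's at 17.3 kcal/mol in free energy; between the two lies a gap of 2.2 kcal/mol, the formyl member being the lower.

The cyano member's barrier moves by +14.4 kcal/mol from electronic energy to free energy, the formyl member's by +14.5 kcal/mol; taken as the formyl member's barrier less the cyano member's, the gap is -2.3 kcal/mol in electronic energy and -2.2 kcal/mol in free energy, a move of 0.1 kcal/mol.

Across 80 counted pairs of 107 reactions in this class, a barrier's move has a median size of 14.8 kcal/mol, a gap's move one of 0.2 kcal/mol, and eight of ten gaps move by no more than 0.6 kcal/mol; where the gap is called in electronic energy, in 57 pairs, the order holds in free energy in 54, turns in none and is too close to call in 3; the class's count takes in this pair too.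

For a further pair of this class, the gap in free energy is usually found within 0.6 kcal/mol of the gap in electronic energy; a barrier by itself moves by 14.8 kcal/mol in the median, at least twice as far as a gap (0.2 kcal/mol); these numbers are on the change of the kind of energy alone, not on how true the harmonic treatment is.

Here the gap moves by 0.1 kcal/mol, which is within the allowance of 0.6 kcal/mol; the pair's order holds: the formyl member has the lower barrier in electronic energy and in free energy.

How often such an estimate holds was counted on some computed cases of the class; for further cases it may hold less often.

The electronic barriers are better taken from ωB97M-V/def2-TZVP, which on the same geometries gives 13.2 kcal/mol for the cyano member and 10.6 kcal/mol for the formyl member.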